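`[RhH2+:6]<-1<-2(<-[CH:3](C[C@@]3(C([C@@H](SC3=O)C)=O)C)=[CH2:1]2)(<-[P:2](c2ccccc2)(CCC[P:5]1(c1ccccc1)c1ccccc1)c1ccccc1)<-[OH]C`

Look first at the organic partner, a thiolactone: a five-membered ring of one sulfur and four carbons. Sulfur sits between a carbonyl carbon and a carbon bearing a methyl group, and a ketone carbonyl follows that carbon. The ring is completed by a quaternary carbon bearing a second methyl group and an allyl arm. The alkene at the end of that arm, C3-C1, sits side-on on Rh6, with C1 as its terminal carbon. Here is the step: `[RhH2+:6]<-1<-2(<-[CH:3](C[C@@]3(C([C@@H](SC3=O)C)=O)C)=[CH2:1]2)(<-[P:2](c2ccccc2)(CCC[P:5]1(c1ccccc1)c1ccccc1)c1ccccc1)<-[OH]C>>[RhH+:6]<-1([C@@H:3]([CH3:1])C[C@]2(C)C(=O)[C@H](C)SC2=O)(<-[OH]C)<-[P:5](c2ccccc2)(CCC[P:2]1(c1ccccc1)c1ccccc1)c1ccccc1`. Both energies and geometries come from a neural network potential named OrbMol v2. Now read the metal. At the start Rh6 carries bis(diphenylphosphino)propane and methanol. The propane chain and both phosphorus atoms, P2 and P5, make a six-membered ring with Rh6, and each phosphorus bears two phenyl groups. Methanol is held through its oxygen. Rh6 also bears two hydrogens, the named H6 and an unlabelled partner. As drawn, the step is an insertion of an alkene into one rhodium-hydrogen bond of a cationic dihydride. The whole bears one positive charge, and no counterion was included, and one arrangement of the ligands was computed. C1-H6 forms, and Rh6-H6 and Rh6-C1 pass into an agostic contact. In the drawn product, C1 has become a methyl group and C3 a stereocentre, attached to Rh6 through a metal-carbon bond. The unnamed hydrogen, both phosphorus atoms and methanol all remain on the metal, and the thiolactone ring takes no part.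

The drawing leaves some questions open. Is the alkene ready for H6 from the outset? At the start the alkene is already lined up with the bond from Rh6 to H6. Has H6 fully let go of the metal by the end? The drawing omits it, but at the end H6 and C1 are still held by Rh6, an agostic contact. How do the atoms move along the way? Rh6-H6 is 1.57 Å in the starting form, 1.61 Å at the top of the barrier and 1.82 Å in the final form. In the starting form Rh6-C1 is 2.27 Å, at the top of the barrier 2.24 Å, in the final form 2.30 Å. In the starting form C3-C1 is 1.37 Å, at the top of the barrier 1.42 Å, in the final form 1.49 Å, and Rh6-C3 is 2.17 Å at the top of the barrier and 2.07 Å in the final form. In the starting form Rh6-P2 is 2.28 Å, at the top of the barrier 2.32 Å, in the final form 2.37 Å, and Rh6-P5 passes from 2.40 Å through 2.35 Å at the top of the barrier to 2.25 Å. In the final form C1-H6 is 1.19 Å, and no length is given for C1-H6 at the transition state, where the method is less sure.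

Then the energies: how tall is the climb, and where does it end? OrbMol v2 was fitted to ωB97M-V/def2-TZVPD, and a small network trained at this level on similar steps corrected its electronic energies. The electronic energies hold no zero-point energy, and a hydrogen moves in this step. Energies are gas-phase electronic energy, measured from the first minimum. The step climbs a barrier that comes to 2.2 kcal/mol. A single initial conformer underlies the barrier. The second minimum sits 3.3 kcal/mol below the first. From there the complex faces a return barrier of 5.5 kcal/mol. One barrier of the step, forward or back, lies near the method's error. Keep that in mind when you read the profile. Only this step of the cycle was computed.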